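Student: Which bonds have to be made and broken in `C[n:4]1[n:9][n:1][c:2](-c2cccc(Cl)c2)[n:6]1>>C[N-:4][N+:6]#[C:2]c1cccc(Cl)c1.[N:9]#[N:1]`?

Tutor: Two bonds break, C2-N1 and N4-N9, and none forms. As drawn, from left to right, this step is a loss of dinitrogen from a 2-substituted tetrazole to a nitrile imine. Let us take it slowly, starting from the reactant `C[n:4]1[n:9][n:1][c:2](-c2cccc(Cl)c2)[n:6]1`. It is a five-membered ring of four nitrogens and one carbon. Read round from the nitrogen that carries the methyl group, the ring runs N4, N9, N1, C2, N6 and back to N4. C2 carries a phenyl ring with a chlorine at a meta position, while N9, N1 and N6 carry no substituent. Cutting C2-N1 and N4-N9 takes the neighbouring pair N9 and N1 out of the ring as one molecule, `[N:9]#[N:1]`, with N9-N1 drawn as a triple bond. What remains is the open chain `C[N-:4][N+:6]#[C:2]c1cccc(Cl)c1`: the methyl group on N4, then N6, then C2 with its chlorophenyl group. In that chain N4 is drawn with a formal negative charge and N6 with a formal positive charge, and C2-N6 is drawn as a triple bond.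

The level is B3LYP-D3(BJ)/def2-SVP throughout, and the kind of energy is electronic; every structure stays as optimised in the gas phase; a solvent model changes the energy alone; barriers are heights above the reactant at its lowest located minimum. This step's barrier is 47.7 kcal/mol in a conductor-like polarizable continuum model of acetonitrile and 48.9 kcal/mol in the SMD (solvation model based on density) continuum model of acetonitrile; that makes a shift of +1.2 kcal/mol. Among the steps counted for the class, 274 in all, the same change of model shifts the barrier by +1.1 kcal/mol in the median, and by +0.7 kcal/mol to +1.3 kcal/mol in eight of ten; this step is one of the counted; it lies within that span. Turning to a further step of this class, the barrier in the conductor-like model of acetonitrile plus 1.1 kcal/mol serves as the estimate of the one in the SMD model of acetonitrile, plus or minus 0.4 kcal/mol (so far does the span reach from its median); the margin is on the shift alone, not on how true either model is. On the present step 47.7 kcal/mol plus 1.1 kcal/mol comes out at 48.8 kcal/mol, and the calculation in the SMD model of acetonitrile has 48.9 kcal/mol, so that 0.1 kcal/mol lies between the two, inside the margin; had nothing been added, 1.2 kcal/mol would lie between the two.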